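In `COC(=O)c1ccc([C@H:3]([CH:7]=[CH2:6])[O:9][C:4]#[N:8])cc1>>COC(=O)c1ccc(/[CH:3]=[CH:7]/[CH2:6][N:8]=[C:4]=[O:9])cc1`, N8-C6 has to be made and O9-C3 has to be broken. These two are the only bonds that appear or vanish; the other four changes at the labelled atoms are changes of bond order.

What becomes of the three atoms O9, C4 and N8? In the reactant, O9 is joined to C3 and to C4, and C4 is tied to N8 by a triple bond: this is a cyano group on oxygen, a cyanate. In the product, N8 is joined to C6, and C4 stands between N8 and O9 with a double bond to each: this is an isocyanate. C4-O9 rises to a double bond. N8-C4 drops to a double bond. The three atoms stay linked in the order O9, C4, N8 on both sides of the arrow; the change lies in which end holds the carbon chain.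

What becomes of that chain? In the reactant, C3 bears one hydrogen, the aryl ring, O9 and C7, and C7 is double-bonded to the terminal C6. C3-C7 rises to a double bond. C7-C6 drops to a single bond. C6 ends as a methylene end on N8. C3 is a stereocentre in the reactant as drawn; in the product it is an alkene carbon, the double bond is drawn trans, and no stereocentre remains.

What does the rest of the molecule do? The aryl ring and its methyl ester group, para to C3, are drawn alike on both sides, and none of their atoms is labelled.

Which atoms take part at the saddle point? There the reacting atoms form a ring of six atoms: C3, C7, C6, N8, C4 and O9.

Each number in a solvent rests on single points at the gas-phase geometries, in electronic energy at B3LYP-D3(BJ)/def2-SVP, and is set against the gas phase; the barrier is counted from the minimum at the reactant end of the path; up to 0.5 kcal/mol counts as about the same. For this step the calculation finds a barrier of 9.7 kcal/mol in the gas phase.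

With the conductor-like model, acetonitrile lowers the barrier by 3.0 kcal/mol; toluene lowers it by 1.6 kcal/mol. With SMD, acetonitrile lowers the barrier by 3.8 kcal/mol; toluene lowers it by 2.1 kcal/mol. The two continuum models part most for acetonitrile: SMD gives a barrier 0.8 kcal/mol lower than the conductor-like model.

The charges are IAO charges. The labelled atoms are C3, C7 and C6 of the three-carbon chain and O9, C4 and N8 of the cyanate unit; at them N8-C6 forms, O9-C3 breaks, C4-O9 and C3-C7 rise to double bonds, N8-C4 drops to a double bond and C7-C6 drops to a single bond. Signs aside, the labelled atoms bear 0.12 e more charge at the transition state than at the reactant end of the path. Of every 100 steps computed alike whose labelled atoms bear over 0.10 e more charge, signs aside, at the transition state, acetonitrile in the conductor-like model lowers the barrier in 64, leaves it about the same in 20 and raises it in 16: this step is one of the 64 with the lower barrier; in SMD acetonitrile lowers this step's barrier.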